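Question: for the cycloaddition `CS[c:7]1o[cH:3][cH:1][cH:8]1.C=CC(=O)[CH:4]=[CH2:6]>>C=CC(=O)[C@H:4]1[C@H:3]2O[C@:7](SC)([CH:8]=[CH:1]2)[CH2:6]1`, how high is the barrier at each level of theory applied to it, and how does each of those levels shift it against the level of the geometry?

Two bonds have to be made, and no bond is broken outright. C7-C6 forms, and C3-C4 forms. The drawn structures show the rest of the bookkeeping. C7-C8 drops to a single bond, C1-C3 drops to a single bond, and C6-C4 drops to a single bond, whereas C8-C1 rises to a double bond. The furan `CS[c:7]1[cH:8][cH:1][cH:3]o1` carries its methylthio group on C7 and a hydrogen on C3. In the dienone `C=CC(=O)[CH:4]=[CH2:6]` one vinyl group reacts: C6 is its methylene end and C4 is bonded to the carbonyl carbon, while the other vinyl group stays as it is. The product `C=CC(=O)[C@@H:4]1[CH2:6][C@@:7]2(SC)[CH:8]=[CH:1][C@@H:3]1O2` is a bicycle with an oxygen bridge between C3 and C7. At the saddle point the reacting atoms form a ring of six atoms, in the exo arrangement, with the enone part s-cis.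

The saddle point and the minima on both sides were optimised at B3LYP-D3(BJ)/def2-SVP in the gas phase; every other level is a single point on those structures. How high is the climb at the geometry's own level? What do the other five levels make of it? A word on conventions comes before any energy: what follows is electronic energy at B3LYP-D3(BJ)/def2-SVP in the gas phase wherever nothing else is named, with each barrier counted from the separated molecules.

The optimisation level itself yields a barrier of 12.8 kcal/mol in electronic energy above the separated molecules at B3LYP-D3(BJ)/def2-SVP in the gas phase. The next level returns a barrier of 13.4 kcal/mol in electronic energy above the separated molecules at M06-2X/6-31G(d)//B3LYP-D3(BJ)/def2-SVP in the gas phase. Its partner has a barrier of 14.3 kcal/mol in electronic energy above the separated molecules at M06-2X/6-311+G(d,p)//B3LYP-D3(BJ)/def2-SVP in the gas phase. A further pair of levels opens with a barrier of 8.9 kcal/mol in electronic energy above the separated molecules at PBE0-D3(BJ)/def2-SVP//B3LYP-D3(BJ)/def2-SVP in the gas phase. The second of them comes to a barrier of 12.4 kcal/mol in electronic energy above the separated molecules at PBE0-D3(BJ)/def2-TZVP//B3LYP-D3(BJ)/def2-SVP in the gas phase. The remaining level supplies a barrier of 15.6 kcal/mol in electronic energy above the separated molecules at ωB97X-D/def2-SVP//B3LYP-D3(BJ)/def2-SVP in the gas phase.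

What does the step release? The computed answers begin with a -11.4 kcal/mol reaction energy in electronic energy between the separate, relaxed molecules of the two sides at B3LYP-D3(BJ)/def2-SVP in the gas phase. Then come a -17.6 kcal/mol reaction energy in electronic energy between the separate, relaxed molecules of the two sides at M06-2X/6-31G(d)//B3LYP-D3(BJ)/def2-SVP in the gas phase and a -15.4 kcal/mol reaction energy in electronic energy between the separate, relaxed molecules of the two sides at M06-2X/6-311+G(d,p)//B3LYP-D3(BJ)/def2-SVP in the gas phase. The pair of levels behind them has a -20.5 kcal/mol reaction energy in electronic energy between the separate, relaxed molecules of the two sides at PBE0-D3(BJ)/def2-SVP//B3LYP-D3(BJ)/def2-SVP in the gas phase and a -16.4 kcal/mol reaction energy in electronic energy between the separate, relaxed molecules of the two sides at PBE0-D3(BJ)/def2-TZVP//B3LYP-D3(BJ)/def2-SVP in the gas phase. The series closes with a -17.1 kcal/mol reaction energy in electronic energy between the separate, relaxed molecules of the two sides at ωB97X-D/def2-SVP//B3LYP-D3(BJ)/def2-SVP in the gas phase.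

Now the shifts, in the same order of levels. Set against B3LYP-D3(BJ)/def2-SVP, M06-2X/6-31G(d)//B3LYP-D3(BJ)/def2-SVP moves the barrier, counted from the separated molecules, by 0.6 kcal/mol, which counts as about the same, both in electronic energy in the gas phase. Set against B3LYP-D3(BJ)/def2-SVP, M06-2X/6-311+G(d,p)//B3LYP-D3(BJ)/def2-SVP raises the barrier, counted from the separated molecules, by 1.5 kcal/mol, both in electronic energy in the gas phase. Set against B3LYP-D3(BJ)/def2-SVP, PBE0-D3(BJ)/def2-SVP//B3LYP-D3(BJ)/def2-SVP lowers the barrier, counted from the separated molecules, by 4.0 kcal/mol, both in electronic energy in the gas phase. Set against B3LYP-D3(BJ)/def2-SVP, PBE0-D3(BJ)/def2-TZVP//B3LYP-D3(BJ)/def2-SVP moves the barrier, counted from the separated molecules, by 0.5 kcal/mol, which counts as about the same, both in electronic energy in the gas phase. Set against B3LYP-D3(BJ)/def2-SVP, ωB97X-D/def2-SVP//B3LYP-D3(BJ)/def2-SVP raises the barrier, counted from the separated molecules, by 2.8 kcal/mol, both in electronic energy in the gas phase.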